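The two reactions are drawn as `CS(=O)(=O)[N:5]=[N+:2]=[N-:4].C[C:9]#[C:1]c1ncco1>>CS(=O)(=O)[n:5]1[n:2][n:4][c:1](-c2ncco2)[c:9]1C` and `CS(=O)(=O)[N:5]=[N+:2]=[N-:4].C[C:9]#[C:1]C(F)F>>CS(=O)(=O)[n:5]1[n:2][n:4][c:1](C(F)F)[c:9]1C`. The azide is the same in both, with the methylsulfonyl group on N5, and the other partner carries a methyl group on C9 in both. Only the group on C1 differs. The oxazol-2-yl group is a ring of five atoms, joined through the carbon between its oxygen and its nitrogen. The difluoromethyl group is a single carbon bearing two fluorines and a hydrogen. Two bonds form, N5-C9 and N4-C1, and the product holds a new ring of five atoms. The varied group therefore sits directly on a reacting atom, one that gains a bond to N4.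

Several questions are open. How high is the barrier with each group on C1? What happens at N4-C1, the new bond on the atom that carries the change? What then happens at N5-C9, on the carbon bearing the methyl group? How is charge placed on the four atoms of the new bonds, and how evenly do those bonds change? Where does each step end?

Unless the sentence names something else, read every energy as electronic energy at ωB97M-V/def2-TZVP on geometries from B3LYP-D3(BJ)/def2-SVP in the gas phase and every barrier as measured from the complex of the two partners. With the group on C1 exchanged, from the difluoromethyl member to the oxazol-2-yl member the barrier in electronic energy above the complex of the two partners at ωB97M-V/def2-TZVP//B3LYP-D3(BJ)/def2-SVP in the gas phase goes up by 1.4 kcal/mol, from 23.5 kcal/mol to 24.9 kcal/mol.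

The next place to look is the saddle point of each member. In what comes now, by bond order is meant the Wiberg bond order in the IAO basis, by charge the IAO charge, at B3LYP-D3(BJ)/def2-SVP. In the calculation, the transition state is early in both members. The bond to ask about now is N4-C1, on the atom that carries the changed group. Then comes N5-C9, and then the charges on N5, N4, C9 and C1. Set side by side, the two members are about the same in the mean share of their change in bond order that the two forming bonds have made, the charge on N5, the charge on N4, the charge on C9, the charge on C1 and the synchronicity, all at the transition state.

At the end of the path stands the closed ring, and the reaction energy in electronic energy between the minima at the two ends of the path at ωB97M-V/def2-TZVP//B3LYP-D3(BJ)/def2-SVP in the gas phase for the difluoromethyl member, -63.1 kcal/mol, and that for the oxazol-2-yl member, -62.6 kcal/mol, are about the same.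

A second pair of barriers stands beside the first. The oxazol-2-yl member has a barrier of 21.5 kcal/mol in electronic energy above the complex of the two partners at B3LYP-D3(BJ)/def2-SVP in the gas phase for the oxazol-2-yl member. The difluoromethyl member has a barrier of 19.9 kcal/mol in electronic energy above the complex of the two partners at B3LYP-D3(BJ)/def2-SVP in the gas phase for the difluoromethyl member.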